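Let's look at this one together, and keep your eye on the substituents. The reactant is `FC(F)(F)[C:7]1=[N:8][C@H:9](F)[CH2:5]1`, a ring of four atoms. Walk round that ring and you pass C5, C7, N8 and C9, then come back to C5. A trifluoromethyl group sits on C7, and C7 carries the double bond to N8. Next to C7 stands C5, a methylene carbon with nothing on it but its two hydrogens. N8 is joined to C9, which bears a fluorine and one hydrogen. You will see that C9 has two ring neighbours, N8 and C5, beside those two substituents.

Now set the two sides next to each other: `FC(F)(F)[C:7]1=[N:8][C@H:9](F)[CH2:5]1>>FC(F)(F)[C:7](=[CH2:5])/[N:8]=[CH:9]/F`.

The step drawn here, read from left to right, is a four-electron ring opening of a 1-azetine.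

Read the drawing from left to right with me. C5-C9 breaks, and you can see that this bond shares no atom with C7-N8. C5-C7 rises to a double bond, N8-C9 rises to a double bond, and C7-N8 drops to a single bond. The ring is gone on the right, where you have `[CH2:5]=[C:7](/[N:8]=[CH:9]/F)C(F)(F)F`, an open chain running C5, C7, N8, C9. The trifluoromethyl group stays on C7, and the fluorine and the hydrogen stay on C9. C5 is now a methylene end, joined to C7 alone.

You need two conventions for the walk along the path. Barriers are counted from the minimum at the reactant end of the path; unless something else is named they are given in electronic energy, in the gas phase, at B3LYP-D3(BJ)/def2-SVP. The bond orders are of Wiberg's kind, in the IAO basis.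

Keep your eye on C5-C9 from here on. At 3% of the stretch of the path in which the bonds change the electronic energy at B3LYP-D3(BJ)/def2-SVP in the gas phase is 10.7 kcal/mol above the minimum at the reactant end of the path, with C5-C9 at 1.69 Å (bond order 0.91).

Where does the transition state lie? The transition state lies at 40% of the stretch of the path in which the bonds change.

And how high is it? The climb comes out as a barrier of 26.6 kcal/mol in electronic energy above the minimum at the reactant end of the path at B3LYP-D3(BJ)/def2-SVP in the gas phase. Beside it stands a barrier of 29.6 kcal/mol in electronic energy above the minimum at the reactant end of the path at ωB97M-V/def2-TZVP//B3LYP-D3(BJ)/def2-SVP in the gas phase.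

How far has the bond change come at that saddle point? Judged by how far the bond change has come at the transition state, 46% (under 40% early, over 60% late), the transition state is central; the per cent of the stretch says where it lies on the way, which is another measure. Along the path the bonds change in one stage.

Where on the path does C5-C9 reach its midpoint? C5-C9 is half changed at 42% of the stretch of the path in which the bonds change.

Go on to the next point and read C5-C9 there once more. At 51% of the stretch of the path in which the bonds change the electronic energy at B3LYP-D3(BJ)/def2-SVP in the gas phase is 24.4 kcal/mol above the minimum at the reactant end of the path, with C5-C9 at 2.16 Å (bond order 0.37). The point at 51% of that stretch is not the path's end: its energy stands 37.6 kcal/mol above the minimum at the product end of the path. For the whole step, the calculation gives a reaction energy of -13.2 kcal/mol in electronic energy between the minima at the two ends of the path at B3LYP-D3(BJ)/def2-SVP in the gas phase.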